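Notes to self on this step: `C=C[N:2]=[N+:8]=[N-:6].COB(OC)[C:4]#[CH:7]>>C=C[n:2]1[n:8][n:6][cH:7][c:4]1B(OC)OC`. Start with the groups. In the azide, a vinyl group sits on N2, at one end of the chain N2, N8, N6; N8 is the central nitrogen with the formal plus charge, and N6 is the terminal nitrogen with the formal minus charge. In the alkyne, C4 carries a boron atom with two methoxy groups on it, and C7, at the other end of the triple bond, carries a hydrogen. The step drawn here, read from left to right, is a 1,3-dipolar cycloaddition of an azide to an alkyne. Two new bonds are drawn. N2-C4 forms, joining the nitrogen with the vinyl group to the carbon with the boron atom. N6-C7 forms, joining the terminal nitrogen to the carbon with the hydrogen. C4-C7, drawn triple in the alkyne, is a ring bond in the product. The new ring is a five-membered triazole of N2, N8, N6, C7 and C4, and in it N2 bears the vinyl group, C4 the boron atom and C7 the hydrogen. On geometries from B3LYP-D3(BJ)/def2-SVP throughout: electronic energies in the gas phase, with barriers from the complex of the two partners. The barrier of this step: 18.4 kcal/mol at B3LYP-D3(BJ)/def2-SVP; 20.4 kcal/mol at B3LYP-D3(BJ)/def2-TZVP; the move, +2.0 kcal/mol. The moves of 93 steps computed alike in its class have the median +1.9 kcal/mol; eight of ten are found in the span from +1.3 kcal/mol to +2.4 kcal/mol: this step lies inside that span. What carries over to a next step computed alike is the barrier at B3LYP-D3(BJ)/def2-SVP plus the class's median, with an allowance of 0.6 kcal/mol, as an estimate of the barrier at B3LYP-D3(BJ)/def2-TZVP: eight of ten or more of the counted steps lay inside. Before anything is added, this step's two barriers stand 2.0 kcal/mol apart; adding the median gives 20.3 kcal/mol and leaves 0.1 kcal/mol: within the allowance. This step belongs to the 93 steps counted.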